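What does the forecaster think first, with nothing but the structures in front of it? You get what it got: `[O:3]([c:5]1[cH:2]c2nc(-c3cccs3)c(nc2cc1O)-c1cccs1)[C:9](C)(C)[CH:1]=[CH2:7]>>n1c(-c2cccs2)c(-c2sccc2)nc2[C@@H:2]([C:5](=[O:3])C(O)=Cc21)[CH2:7][CH:1]=[C:9](C)C`. The forecaster thought at once of a single concerted shift that would bond C7 to C2 and break C9-O3. Read left to right, the step is the Claisen rearrangement of an allyl aryl ether.

Read the rest off the drawing yourself. In the reactant, O3 ties C5 of the ring to C9, and C9 carries two methyl groups and the vinyl unit of C1 and C7. In the product, C7 is bonded to C2, C5 is a carbonyl carbon, C7-C1 has dropped to a single bond, and C1 and C9 share a double bond.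

How high should the barrier be? The forecaster reasoned that the cost should lie in the sextet of the benzo ring, given up when C2 is attacked. It reasoned that attack beside the ring fusion should spare the ring with the two nitrogens, and that less should be lost. The forecaster expected the two methyl groups to weaken the carbon-oxygen bond and to stabilise positive character at C9. It argued that the more substituted new alkene should bring the barrier down further.

And the lengths at the saddle point? The forecaster pictured a dissociative transition state around the tertiary carbon C9. It expected C9-O3 to be much stretched and C7-C2 to be long as well.

Now for the calculation, where the zero is the minimum on the reactant side, in gas-phase electronic energy. Both energies and geometries were computed with OrbMol v2, a neural network potential.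

So how high is it? The step comes with a 24.6 kcal/mol barrier, and the blind guess of 29.0 kcal/mol for the barrier came out 4.4 kcal/mol too high. The two sides of the step differ by a reaction energy of -5.4 kcal/mol between the path's two minima. The barrier comes from a single starting conformer.

Now the bonds. For these, the Wiberg bond orders are those of GFN2-xTB. Take the bond that breaks: the reactant has C9-O3 of length 1.46 Å at the reactant end. At the transition state you find C9-O3 of length 2.10 Å at the saddle point, and the guess of 2.38 Å for C9-O3 proved 0.28 Å too long. The same structure has a bond order of 0.28 for C9-O3.

What about the bonds in between? The saddle point has a bond order of 1.41 for O3-C5 and, beside it, a bond order of 1.28 for C5-C2. Over the vinyl unit, the same structure has a bond order of 1.37 for C1-C9 and a bond order of 1.54 for C7-C1.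

That leaves the new bond. In the product you find a C7-C2 separation of 1.57 Å at the path's product end. At the saddle point the calculation gives a bond order of 0.29 for C7-C2 at the transition state. The same structure has a C7-C2 distance of 2.25 Å at the saddle point, and the guess of 2.42 Å for C7-C2 ended up 0.17 Å too long. The potential was fitted to ωB97M-V/def2-TZVPD. To match DFT on similar steps, the energy of the saddle point was lowered by three tenths of a kcal/mol.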